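Let us put the step on the board: `O=c1o[cH:6][cH:8][cH:7][cH:4]1.C[C:2]#[C:9]C=O>>C[C:2]1=[C:9](C=O)[C@H:4]2C(=O)O[C@@H:6]1[CH:8]=[CH:7]2`. The forecaster thought that this ring would be a reluctant diene, since its cyclic conjugation with the lactone would have to be broken.

As drawn, from left to right, this step is a Diels-Alder reaction of a 2-pyrone with an alkyne. Partner A is `O=c1[cH:4][cH:7][cH:8][cH:6]o1`, which bears C4, C6, C7 and C8, and partner B is `C[C:2]#[C:9]C=O`, which bears C2 and C9.

Before we go on with that reasoning, we read the drawing together. In partner A the ring oxygen is bonded to C6 and to the carbonyl carbon, and the carbonyl carbon is bonded to C4. The remaining ring carbons run C6, C8, C7, C4 in that order, and each of the four carries one hydrogen. Partner B is a short chain: a methyl group on C2, the triple bond, and an aldehyde group on C9. The drawing says which end meets which: C9 meets C4 and C2 meets C6. Two bonds form, C4-C9 and C6-C2, and C7-C8 rises to a double bond. In the drawn product C4 and C6 are the two bridgeheads, joined through the lactone on one side, through C7 and C8 on another, and through C9 and C2 on the third. That product keeps a double bond between C2 and C9.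

Back to the forecast, which had the drawing alone to work from. The forecaster reasoned that the aldehyde would polarize the triple bond. It thought that C2 would be the electron-poor terminus of the alkyne. It reasoned that the ring oxygen would donate into the pyrone carbons. It mistakenly took that to make C6 the most nucleophilic terminus and C4 next to the carbonyl the poorer donor, when in fact that donation makes C4 the more nucleophilic terminus. From that mistaken premise, the forecaster concluded that C6 and C2 would be the electronic match. That bond should be the shorter one at the saddle point, and C4-C9 should be considerably longer. The forecaster judged that the broken conjugation would put the barrier well above that of a simple open-chain diene with an activated partner. It guessed a value for that barrier above the complex and a length for each new bond. The forecaster pictured a central transition state with both new bonds partly formed.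

We leave that on the left of the board and fill the right side from the calculation. The level is ωB97M-V/def2-TZVP//B3LYP-D3(BJ)/def2-SVP in the gas phase and the energies are given in electronic energy, unless something else is named; a barrier is counted from the complex of the two partners.

What do the frontier orbitals of the two molecules look like? We write up the HOMO of partner A at -6.7 eV at B3LYP-D3(BJ)/def2-SVP and the LUMO of partner A at -1.9 eV at B3LYP-D3(BJ)/def2-SVP. Beside them go the HOMO of partner B at -7.4 eV at B3LYP-D3(BJ)/def2-SVP and the LUMO of partner B at -1.8 eV at B3LYP-D3(BJ)/def2-SVP. The gap from the HOMO of partner B to the LUMO of partner A at B3LYP-D3(BJ)/def2-SVP, 5.5 eV, is larger than the gap from the HOMO of partner A to the LUMO of partner B at B3LYP-D3(BJ)/def2-SVP, 4.9 eV.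

What does it cost to bring the two molecules to the saddle point? We split the climb into distortion and interaction: the 20.4 kcal/mol of electronic energy to distort partner A, the 15.0 kcal/mol of electronic energy to distort partner B and the electronic interaction energy of -16.8 kcal/mol between them add up to the barrier of 18.6 kcal/mol in electronic energy above the separated molecules at B3LYP-D3(BJ)/def2-SVP in the gas phase. The electronic distortion energy of partner B at B3LYP-D3(BJ)/def2-SVP in the gas phase, 15.0 kcal/mol, is smaller than that of partner A, 20.4 kcal/mol.

Now we go to the climb from the complex of the two partners, where the calculation has a barrier in electronic energy above the complex of the two partners at ωB97M-V/def2-TZVP//B3LYP-D3(BJ)/def2-SVP in the gas phase that comes to 27.2 kcal/mol. The blind forecast of 26.0 kcal/mol for the barrier in electronic energy above the complex of the two partners at ωB97M-V/def2-TZVP//B3LYP-D3(BJ)/def2-SVP in the gas phase was 1.2 kcal/mol too low, which counts as a hit. Beyond the saddle point lies a reaction energy of -35.8 kcal/mol in electronic energy between the minima at the two ends of the path at ωB97M-V/def2-TZVP//B3LYP-D3(BJ)/def2-SVP in the gas phase.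

Next comes the geometry, one new bond at a time. The optimised saddle point has C4-C9 at 2.36 Å at the transition state. The forecast of 2.45 Å for C4-C9 was 0.09 Å too long, which counts as a hit. At the methyl-bearing carbon of the alkyne we find C6-C2 at 2.08 Å, and the forecast of 2.15 Å for C6-C2 was 0.07 Å too long, which counts as a hit. For scale, the finished adduct has C4-C9 at 1.53 Å at the product end of the path and C6-C2 at 1.53 Å. Between these two ends of the story, the path has a single stage.

Now for the electrons. Bond orders are Wiberg bond orders in the IAO basis and charges are IAO charges, at B3LYP-D3(BJ)/def2-SVP. The ledger of charge at the saddle point comes next: partner A has given up 0.04 e of charge at the transition state, and partner B has taken up 0.04 e of charge at the transition state. In the forming bonds we read C4-C9 with a bond order of 0.26 at the transition state and C6-C2 with a bond order of 0.40. The ring bonds of partner A stand at C4-C7 with a bond order of 1.42, C8-C6 with a bond order of 1.33 and C7-C8 with a bond order of 1.45. Between the alkyne carbons we have C9-C2 with a bond order of 2.31.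

How far have the two forming bonds come on their way to the product? C4-C9 stands at 27% of its change in bond order, and C6-C2 stands at 41% of its change in bond order. The two forming bonds have made 34% of their change in bond order on average, with a synchronicity of 0.79 at the transition state. The blind forecast that the transition state would be central does not hold: the saddle point is early.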